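`[BH3-:6][NH3+:5].COc1cccc([C:3](C(F)(F)F)=[O:9])c1`

Two groups sit on the carbonyl carbon C3 of the ketone `COc1cccc(C(=O)C(F)(F)F)c1`: a trifluoromethyl group and a 3-methoxyphenyl ring. In `CCC(=O)C(F)(F)F` the trifluoromethyl group stays and an ethyl group takes the place of the ring. Ammonia borane, `[BH3-][NH3+]`, is the partner in both members, and the step as drawn is `[BH3-:6][NH3+:5].COc1cccc([C:3](C(F)(F)F)=[O:9])c1>>[BH2:6][NH2:5].COc1cccc([C@@H:3](C(F)(F)F)[OH:9])c1`. H6 passes from B6 to C3 and H5 passes from N5 to O9: H6-C3 and H5-O9 form, B6-H6 and H5-N5 break, and C3-O9 drops to a single bond. The varied group stands directly on C3, an atom that gains a bond. The methoxy group stands further off, meta on the ring.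

The forecaster reasoned that the aryl ring would conjugate with the carbonyl double bond in the reactant. That conjugation would be largely forfeited as C3 turned tetrahedral, and this loss should raise the barrier of the aryl member. The forecaster expected the meta methoxy group to act only weakly through induction. The ethyl group would have no such conjugation to lose. The forecaster concluded that the ethyl ketone would have the lower barrier, and that the gap would reflect the lost conjugation, partly offset by the mild inductive pull of the ring.

What follows is electronic energy at ωB97M-V/def2-TZVP on geometries from B3LYP-D3(BJ)/def2-SVP in the gas phase wherever nothing else is named, with each barrier counted from the separated molecules. The blind forecast that the ethyl member would have the lower barrier holds: the barrier in electronic energy above the separated molecules at ωB97M-V/def2-TZVP//B3LYP-D3(BJ)/def2-SVP in the gas phase for the ethyl member, 0.3 kcal/mol, is lower than that for the 3-methoxyphenyl member, 2.9 kcal/mol. On the size of the gap, the blind forecast of 2.0 kcal/mol for the gap by which the ethyl member would lie below the other, both barriers taken in electronic energy above the separated molecules at ωB97M-V/def2-TZVP//B3LYP-D3(BJ)/def2-SVP in the gas phase, came out 0.6 kcal/mol too small, which counts as a hit. For the change of group on C3, the barrier in electronic energy above the separated molecules at ωB97M-V/def2-TZVP//B3LYP-D3(BJ)/def2-SVP in the gas phase of the ethyl member lies 2.6 kcal/mol below that of the 3-methoxyphenyl member.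

The transition states come next. Here by bond order is meant the Wiberg bond order in the IAO basis, at B3LYP-D3(BJ)/def2-SVP. At the saddle point, the transition state is early in both members. The two members are about the same in the mean share of their change in bond order that the four forming and breaking bonds have made, the share of its change in bond order that H5-O9 has made, the share of its change in bond order that H6-C3 has made, the share of its change in bond order that H5-N5 has made, the share of its change in bond order that B6-H6 has made and the synchronicity, all at the transition state.

The bond that forms on the carbon carrying the varied group is H6-C3. At the transition state of the 3-methoxyphenyl member, H5-N5 is less advanced than H6-C3, and at the transition state of the ethyl member, H6-C3 is further along than H5-N5. At boron the bond that breaks is B6-H6. B6-H6 is further along than H5-N5 at the transition state of the 3-methoxyphenyl member, and B6-H6 is further along than H5-N5 at the transition state of the ethyl member. Set against the oxygen end of the transfer, B6-H6 is further along than H5-O9 at the transition state of the 3-methoxyphenyl member, and at the transition state of the ethyl member, B6-H6 is further along than H5-O9. For the passage of H5 from N5 to O9, H5-O9 and H5-N5 are about equally far along at the transition state of the 3-methoxyphenyl member, and H5-O9 and H5-N5 are about equally far along at the transition state of the ethyl member.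

At the far end of the step, with the alcohol and the boron-nitrogen product apart, the reaction energy in electronic energy between the separate, relaxed molecules of the two sides at ωB97M-V/def2-TZVP//B3LYP-D3(BJ)/def2-SVP in the gas phase for the 3-methoxyphenyl member, -26.6 kcal/mol, is higher than that for the ethyl member, -28.4 kcal/mol. At the level of the geometries, the barrier in electronic energy above the separated molecules at B3LYP-D3(BJ)/def2-SVP in the gas phase for the 3-methoxyphenyl member, -3.0 kcal/mol, is higher than that for the ethyl member, -5.9 kcal/mol.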